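Note to self, reading the drawing: `CC(C)/[CH:3]=[S+:1]/[O-:8].C/[CH:7]=[CH:9]\c1ccoc1>>CC(C)[C@H:3]1[S:1][O:8][C@@H:9](c2ccoc2)[C@H:7]1C`. On the left, an isopropyl group sits on C3, C3 is double-bonded to S1, and S1 carries O8. The alkene has a methyl group on C7 and a furan ring on C9. C3-C7 and O8-C9 are the two new bonds, and they close a five-membered ring of C3, S1, O8, C9 and C7.

As drawn, from left to right, this step is a 1,3-dipolar cycloaddition of a sulfine (a thiocarbonyl oxide) to an alkene.

The forecaster reasoned that the sulfine was a soft, polarizable dipole with a weak carbon-sulfur pi bond. It thought conjugation with the furan would activate the alkene to some degree, and it judged the pairing reasonable but not strongly polarized. Both substituents on the cis alkene should get in the way of the approaching dipole, and the isopropyl group on C3 should do the same. The forecaster concluded that these points would set the barrier.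

Now to the energies. Barriers are counted from the separated molecules; unless something else is named they are given in electronic energy, in the gas phase, at ωB97M-V/def2-TZVP//B3LYP-D3(BJ)/def2-SVP. For the climb to the saddle point, the calculation has a barrier in electronic energy above the separated molecules at ωB97M-V/def2-TZVP//B3LYP-D3(BJ)/def2-SVP in the gas phase that comes to 19.3 kcal/mol. The blind forecast of 17.0 kcal/mol for the barrier in electronic energy above the separated molecules at ωB97M-V/def2-TZVP//B3LYP-D3(BJ)/def2-SVP in the gas phase lies 2.3 kcal/mol under the calculated value.

Zero-point energy is the vibrational energy that a molecule keeps even at absolute zero. With that term in place, the calculation arrives at a barrier in electronic energy with zero-point energy above the separated molecules at ωB97M-V/def2-TZVP//B3LYP-D3(BJ)/def2-SVP in the gas phase that comes to 21.0 kcal/mol. Enthalpy comes next, with a barrier in enthalpy above the separated molecules at ωB97M-V/def2-TZVP//B3LYP-D3(BJ)/def2-SVP in the gas phase that comes to 20.2 kcal/mol. Free energy brings a barrier in free energy (harmonic, 1 atm) above the separated molecules at ωB97M-V/def2-TZVP//B3LYP-D3(BJ)/def2-SVP in the gas phase that comes to 35.2 kcal/mol. Going from electronic energy to free energy (harmonic, 1 atm) at B3LYP-D3(BJ)/def2-SVP in the gas phase raises the barrier, counted from the separated molecules, by 15.9 kcal/mol. Treating the low modes after Grimme yields a barrier in free energy (low modes after Grimme, 1 atm) above the separated molecules at ωB97M-V/def2-TZVP//B3LYP-D3(BJ)/def2-SVP in the gas phase that comes to 35.6 kcal/mol. Changing the standard state, with the harmonic treatment, leaves a barrier in free energy (harmonic, 1 M) above the separated molecules at ωB97M-V/def2-TZVP//B3LYP-D3(BJ)/def2-SVP in the gas phase that comes to 33.3 kcal/mol. Applying the low-mode treatment at that standard state yields a barrier in free energy (low modes after Grimme, 1 M) above the separated molecules at ωB97M-V/def2-TZVP//B3LYP-D3(BJ)/def2-SVP in the gas phase that comes to 33.7 kcal/mol.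

On where the step leads, the forecaster reasoned that two pi bonds were traded for two sigma bonds. The weak carbon-sulfur pi bond should make that trade pay well. Against that, it should cost something to close the new ring and to lose the alkene's conjugation with the furan. The sulfur-oxygen single bond left behind should be weak as well. The forecaster concluded that the balance would be a clear release of energy.

The step has a reaction energy of -28.0 kcal/mol in electronic energy between the minima at the two ends of the path at ωB97M-V/def2-TZVP//B3LYP-D3(BJ)/def2-SVP in the gas phase. The path also has a reaction energy of -31.2 kcal/mol in electronic energy between the minima at the two ends of the path at B3LYP-D3(BJ)/def2-SVP in the gas phase. The separated molecules give a reaction energy of -34.8 kcal/mol in electronic energy between the separate, relaxed molecules of the two sides at ωB97M-V/def2-TZVP//B3LYP-D3(BJ)/def2-SVP in the gas phase. The blind forecast of -30.0 kcal/mol for the reaction energy in electronic energy between the separate, relaxed molecules of the two sides at ωB97M-V/def2-TZVP//B3LYP-D3(BJ)/def2-SVP in the gas phase lies 4.8 kcal/mol over the calculated value.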